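The bonds to name in `FC(F)C1(C(F)F)CC[C:4](=[O+:8][O-:7])CC1>>FC(F)C1(C(F)F)CC[C:4]2(CC1)[O:7][O:8]2` are C4-O7, which forms, and C4-O8, which drops to a single bond. On the left, C4 is a member of a six-membered carbocycle and carries O8 by a double bond. O8 bears the formal positive charge, and O7, the terminal oxygen attached to O8, bears the formal negative charge. The ring carbon opposite C4 carries two difluoromethyl groups, and these stand unchanged on both sides of the arrow. On the right, C4, O7 and O8 make up a three-membered ring, C4 belongs to both rings, and the formal charges are gone. The step drawn here, read from left to right, is a closure of a carbonyl oxide to a dioxirane.

The saddle point between the two structures and the minima on both sides were optimised at B3LYP-D3(BJ)/def2-SVP, and every other level in this account is a single point on those geometries. How high is the barrier at the level of the geometry? What does each single point do to that barrier? And what becomes of the reaction energy?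

What follows is electronic energy at B3LYP-D3(BJ)/def2-SVP in the gas phase, with each barrier counted from the reactant at its lowest located minimum, wherever nothing else is named. The shifts come before the barriers themselves. Taking the single points one by one, in electronic energy in the gas phase, the change from B3LYP-D3(BJ)/def2-SVP to M06-2X/6-31G(d)//B3LYP-D3(BJ)/def2-SVP moves the barrier, counted from the reactant at its lowest located minimum, by 0.1 kcal/mol: the two values count as about the same. With a further basis set on that method, in electronic energy in the gas phase, the change from B3LYP-D3(BJ)/def2-SVP to M06-2X/6-311+G(d,p)//B3LYP-D3(BJ)/def2-SVP moves the barrier, counted from the reactant at its lowest located minimum, by 1.0 kcal/mol: the two values count as about the same. A different method then enters, and in electronic energy in the gas phase, the change from B3LYP-D3(BJ)/def2-SVP to ωB97X-D/def2-SVP//B3LYP-D3(BJ)/def2-SVP moves the barrier, counted from the reactant at its lowest located minimum, by 0.8 kcal/mol: the two values count as about the same. With a further basis set on that method, in electronic energy in the gas phase, the change from B3LYP-D3(BJ)/def2-SVP to ωB97X-D/def2-TZVP//B3LYP-D3(BJ)/def2-SVP lowers the barrier, counted from the reactant at its lowest located minimum, by 1.1 kcal/mol.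

Now the barriers themselves, in the same order. The reference value is a 23.3 kcal/mol barrier in electronic energy above the reactant at its lowest located minimum at B3LYP-D3(BJ)/def2-SVP in the gas phase. The first single point gives a 23.2 kcal/mol barrier in electronic energy above the reactant at its lowest located minimum at M06-2X/6-31G(d)//B3LYP-D3(BJ)/def2-SVP in the gas phase. The second comes to a 22.3 kcal/mol barrier in electronic energy above the reactant at its lowest located minimum at M06-2X/6-311+G(d,p)//B3LYP-D3(BJ)/def2-SVP in the gas phase. The third yields a 24.1 kcal/mol barrier in electronic energy above the reactant at its lowest located minimum at ωB97X-D/def2-SVP//B3LYP-D3(BJ)/def2-SVP in the gas phase. The fourth stands at a 22.2 kcal/mol barrier in electronic energy above the reactant at its lowest located minimum at ωB97X-D/def2-TZVP//B3LYP-D3(BJ)/def2-SVP in the gas phase.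

Now the reaction energies, again in that order. Closure of the three-membered ring carries a reaction energy of -21.2 kcal/mol in electronic energy between the reactant and the product, each at its lowest located minimum at B3LYP-D3(BJ)/def2-SVP in the gas phase. The first single point gives a reaction energy of -29.8 kcal/mol in electronic energy between the reactant and the product, each at its lowest located minimum at M06-2X/6-31G(d)//B3LYP-D3(BJ)/def2-SVP in the gas phase. The second comes to a reaction energy of -26.7 kcal/mol in electronic energy between the reactant and the product, each at its lowest located minimum at M06-2X/6-311+G(d,p)//B3LYP-D3(BJ)/def2-SVP in the gas phase. The third yields a reaction energy of -25.4 kcal/mol in electronic energy between the reactant and the product, each at its lowest located minimum at ωB97X-D/def2-SVP//B3LYP-D3(BJ)/def2-SVP in the gas phase. The fourth stands at a reaction energy of -23.8 kcal/mol in electronic energy between the reactant and the product, each at its lowest located minimum at ωB97X-D/def2-TZVP//B3LYP-D3(BJ)/def2-SVP in the gas phase.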